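The five-membered ring of `C[Si:4](C)(C)[C@@H:2]1[CH:3]=[CH:6][CH:1]=[C:7]1C(F)F` carries a trimethylsilyl group and a hydrogen on its one saturated carbon, C2. C2 has two ring neighbours: C3, which bears only hydrogen, and C7, which bears the difluoromethyl group. The reaction is `C[Si:4](C)(C)[C@@H:2]1[CH:3]=[CH:6][CH:1]=[C:7]1C(F)F>>C[Si:4](C)(C)[C@H:3]1[CH:2]=[C:7](C(F)F)[CH:1]=[CH:6]1`. As drawn, from left to right, this step is a [1,5]-sigmatropic shift of a silyl group around a cyclopentadiene ring. Si4-C2 breaks and Si4-C3 forms. C2-C7 rises to a double bond and C1-C7 drops to a single bond, while C6-C1 rises to a double bond and C3-C6 drops to a single bond. In the product, C2 stands between the silyl carbon C3 and the difluoromethyl carbon C7.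

The forecaster reasoned that the large silicon atom with its long, polarizable bond to carbon could bridge two ring carbons in a three-centre transition state. Such a bridge should put the barrier below those of hydrogen or alkyl migrations in the same ring. The forecaster assumed a small effect of the difluoromethyl group on that transition state, since the group was on neither reacting carbon. The forecaster argued that the silyl and difluoromethyl groups would gain from leaving adjacent ring carbons. It expected the product to lie below the reactant on that account.

How high is the saddle point? Unless something else is named, an energy here is an electronic energy at ωB97M-V/def2-TZVP on geometries from B3LYP-D3(BJ)/def2-SVP in the gas phase, and a barrier is counted from the reactant at its lowest located minimum. The calculation gives a barrier in electronic energy above the reactant at its lowest located minimum at ωB97M-V/def2-TZVP//B3LYP-D3(BJ)/def2-SVP in the gas phase that comes to 13.0 kcal/mol. The blind forecast of 15.0 kcal/mol for the barrier in electronic energy above the reactant at its lowest located minimum at ωB97M-V/def2-TZVP//B3LYP-D3(BJ)/def2-SVP in the gas phase was 2.0 kcal/mol too high, which counts as a hit. Another starting point yields a barrier in electronic energy above the minimum at the reactant end of the path at ωB97M-V/def2-TZVP//B3LYP-D3(BJ)/def2-SVP in the gas phase that comes to 13.0 kcal/mol.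

Turning to the level of theory, with the saddle point and the minima on both sides kept as optimised at B3LYP-D3(BJ)/def2-SVP, the barrier in electronic energy above the reactant at its lowest located minimum in the gas phase comes to 15.0 kcal/mol at B3LYP-D3(BJ)/def2-SVP, 12.1 kcal/mol at M06-2X/def2-TZVP, 15.0 kcal/mol at ωB97X-D/6-311+G(d,p), 14.9 kcal/mol at ωB97X-D/def2-SVP and 13.0 kcal/mol at ωB97M-V/def2-TZVP. Measured against the level of the geometries, going from B3LYP-D3(BJ)/def2-SVP to M06-2X/def2-TZVP//B3LYP-D3(BJ)/def2-SVP, in electronic energy in the gas phase, lowers the barrier, counted from the reactant at its lowest located minimum, by 2.9 kcal/mol. Next in that comparison, going from B3LYP-D3(BJ)/def2-SVP to ωB97X-D/def2-SVP//B3LYP-D3(BJ)/def2-SVP, in electronic energy in the gas phase, moves the barrier, counted from the reactant at its lowest located minimum, by 0.1 kcal/mol, which counts as about the same. A further entry completes it: going from B3LYP-D3(BJ)/def2-SVP to ωB97X-D/6-311+G(d,p)//B3LYP-D3(BJ)/def2-SVP, in electronic energy in the gas phase, moves the barrier, counted from the reactant at its lowest located minimum, by 0.0 kcal/mol, which counts as about the same.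

The step ends at a reaction energy in electronic energy between the minima at the two ends of the path at ωB97M-V/def2-TZVP//B3LYP-D3(BJ)/def2-SVP in the gas phase that comes to 1.2 kcal/mol. The path also carries a reaction energy in electronic energy between the minima at the two ends of the path at B3LYP-D3(BJ)/def2-SVP in the gas phase that comes to 2.9 kcal/mol. The two sides have a reaction energy in electronic energy between the separate, relaxed molecules of the two sides at ωB97M-V/def2-TZVP//B3LYP-D3(BJ)/def2-SVP in the gas phase that comes to 1.1 kcal/mol. The blind forecast of -1.5 kcal/mol for the reaction energy in electronic energy between the separate, relaxed molecules of the two sides at ωB97M-V/def2-TZVP//B3LYP-D3(BJ)/def2-SVP in the gas phase was 2.6 kcal/mol too low.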